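The nitrone `c1ccc([N+:5](=[CH2:9])[O-:8])cc1` has three reacting atoms in a row: C9, a bare methylene end with two hydrogens; N5, which carries the phenyl ring; and O8, which is bonded to N5 alone. The alkyne `c1ccc([C:2]#[CH:6])nc1` has two: C2, which bears the pyridine ring through the ring carbon next to the ring nitrogen, and C6, the terminal carbon with its one hydrogen. C9 and O8 are the two ends of the nitrone, C2 and C6 the two ends of the triple bond, and each end of the one molecule can bond to either end of the other. Two pairings exist.

In one pairing, `c1ccc([N+:5](=[CH2:9])[O-:8])cc1.c1ccc([C:2]#[CH:6])nc1>>c1ccc([N:5]2[CH2:9][CH:6]=[C:2](c3ccccn3)[O:8]2)cc1`, C9-C6 and O8-C2 form; the carbon that bears the pyridine ring ends up bonded to oxygen in `C1=C(c2ccccn2)ON(c2ccccc2)C1`, and this branch goes by the name substituted carbon at oxygen path. In the other pairing, `c1ccc([N+:5](=[CH2:9])[O-:8])cc1.c1ccc([C:2]#[CH:6])nc1>>c1ccc([N:5]2[CH2:9][C:2](c3ccccn3)=[CH:6][O:8]2)cc1`, C9-C2 and O8-C6 form; the same carbon ends up bonded to C9 in `[CH:6]1=[C:2](c2ccccn2)[CH2:9][N:5](c2ccccc2)[O:8]1`, and this branch goes by the name substituted carbon at carbon path. Each product holds a ring of five atoms: N5, C9, the two carbons of the former triple bond and O8. In both products C9-N5 drops to a single bond, and C2 and C6 are joined by a double bond. The two products are isomers that differ only in the place of the pyridine ring on that double bond.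

How high is the barrier on each branch, counted from the same two molecules? For the transition states, bond orders are Wiberg bond orders in the IAO basis and charges are IAO charges, at B3LYP-D3(BJ)/def2-SVP. Have the two new bonds come equally far at each transition state, or has one of them gone ahead? And how is charge shared over C2 and C6 at that point?

On both branches the reacting atoms form a ring of five atoms at the transition state. As for where these saddle points stand, the transition state is early in both paths.

Now the heights: unless something else is named, barriers are counted from the separated molecules and given in electronic energy, in the gas phase, at ωB97M-V/def2-TZVP//B3LYP-D3(BJ)/def2-SVP. The barrier in electronic energy above the separated molecules at ωB97M-V/def2-TZVP//B3LYP-D3(BJ)/def2-SVP in the gas phase on the substituted carbon at carbon path, 7.6 kcal/mol, and that on the substituted carbon at oxygen path, 7.9 kcal/mol, are about the same. Written as a gap, the barrier in electronic energy above the separated molecules at ωB97M-V/def2-TZVP//B3LYP-D3(BJ)/def2-SVP in the gas phase of the substituted carbon at oxygen path and that of the substituted carbon at carbon path lie 0.3 kcal/mol apart, which counts as about the same. The substituted carbon at carbon path and the substituted carbon at oxygen path lie too close to name a winner.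

With the barriers side by side, the structures of the two transition states are the next thing to read. The two paths are about the same in the mean share of their change in bond order that the two forming bonds have made, the charge on C9 and the charge on O8, all at the transition state. The contrast lies in how evenly the two new bonds have come: the synchronicity at the transition state of the substituted carbon at carbon path, 0.91, is larger than that at the transition state of the substituted carbon at oxygen path, 0.70. On the branch that joins C9 to C6, at the transition state of the substituted carbon at oxygen path, C9-C6 is further along than O8-C2. For the other pairing, at the transition state of the substituted carbon at carbon path, C9-C2 and O8-C6 are about equally far along.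

The carbons of the triple bond can be read branch by branch. The calculation places a charge of -0.23 e on C6 at the transition state of the substituted carbon at oxygen path beside a charge of 0.00 e on C2. The optimised structure of the other transition state has a charge of -0.09 e on C2 at the transition state of the substituted carbon at carbon path and a charge of -0.14 e on C6.

The two products remain. The reaction energy in electronic energy between the separate, relaxed molecules of the two sides at ωB97M-V/def2-TZVP//B3LYP-D3(BJ)/def2-SVP in the gas phase on the substituted carbon at carbon path, -57.3 kcal/mol, and that on the substituted carbon at oxygen path, -57.0 kcal/mol, are about the same. The pair of barriers can then be set beside a second pair. The barrier in electronic energy above the separated molecules at B3LYP-D3(BJ)/def2-SVP in the gas phase on the substituted carbon at carbon path, 2.0 kcal/mol, and that on the substituted carbon at oxygen path, 1.3 kcal/mol, are about the same.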